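`FC(F)[CH2:9][OH:3].C[C:1](C)=[N:7]c1cccc(Cl)c1`

Let us read the left side of the board first. C9 carries the difluoromethyl group, O3 and H9, and O3 carries H3. C1 carries two methyl groups and a double bond to N7, and N7 carries a chlorophenyl ring with the chlorine meta to N7. We write the whole step out: `FC(F)[CH2:9][OH:3].C[C:1](C)=[N:7]c1cccc(Cl)c1>>FC(F)[CH:9]=[O:3].C[CH:1](C)[NH:7]c1cccc(Cl)c1`. The step drawn here, read from left to right, is an uncatalysed transfer of two hydrogens from an alcohol to an imine.

Reading the two sides against each other, H9 moves from C9 to C1 and H3 moves from O3 to N7. So H9-C1 forms and H3-N7 forms, while H9-C9 breaks and O3-H3 breaks. C9-O3 rises to a double bond and C1-N7 drops to a single bond.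

The forecaster reasoned that the difluoromethyl group would make H9 a poor hydride. The forecaster judged a cyclic transfer with no metal or acid to be intrinsically expensive. It reasoned that the polarized O3-H3 bond and the lone pair on N7 would send H3 off first. It expected H9 to leave C9 only as N7 took up the proton. The forecaster pictured one transition state reached in two recognizable stages, with proton motion leading and hydride motion following. The forecaster expected a reaction close to thermoneutral, so the transition state should sit roughly midway between the two ends.

Now we walk the path. For the numbers on the board, energies are given in electronic energy at B3LYP-D3(BJ)/def2-SVP in the gas phase and a barrier is counted from the complex of the two partners, unless something else is named. For the bonds, the bond orders are of Wiberg's kind, in the IAO basis and the charges are IAO charges.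

Where along the path is the transition state? The transition state is reached at 38% of the stretch of the path in which the bonds change. Now to H9 and H3: the point at 38% of the stretch of the path in which the bonds change has an electronic energy at B3LYP-D3(BJ)/def2-SVP in the gas phase of 31.1 kcal/mol above the complex of the two partners, with 1.51 Å for H9-C1 (bond order 0.31), 1.08 Å for H3-N7 (0.71), 1.26 Å for H9-C9 (0.58), 1.56 Å for O3-H3 (0.18).

How high is the climb? In the calculation we get a barrier of 38.3 kcal/mol at ωB97M-V/def2-TZVP//B3LYP-D3(BJ)/def2-SVP in the gas phase, in electronic energy, above the complex of the two partners. The path's own energies give a barrier of 31.1 kcal/mol at B3LYP-D3(BJ)/def2-SVP in the gas phase, in electronic energy, above the complex of the two partners. The blind forecast of 36.0 kcal/mol for the barrier in electronic energy above the complex of the two partners at B3LYP-D3(BJ)/def2-SVP in the gas phase proved 4.9 kcal/mol too high.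

As to where the saddle point sits, the blind forecast that the transition state would be central holds: judged by how far the bond changes have come at the transition state, 56% on average (under 40% early, over 60% late), the transition state is central; the per cent of the stretch says where it lies on the way, which is another measure.

Do the bonds change together or one after the other? Along the path H3-N7 changes before H9-C1. Along the path O3-H3 and H3-N7 change together. The blind forecast that O3-H3 would change before H9-C1 along the path has the numbers leaning in its favour: they put O3-H3 ahead, though not by enough on every measure for a firm call. For the shape of the path, the forecast that the path would run in two stages does not hold: the path has a single stage.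

Next we return to H9 and H3: the point at 95% of the stretch of the path in which the bonds change has an electronic energy at B3LYP-D3(BJ)/def2-SVP in the gas phase of 17.8 kcal/mol above the complex of the two partners, with 1.12 Å for H9-C1 (bond order 0.83), 1.02 Å for H3-N7 (0.87), 1.84 Å for H9-C9 (0.08), 1.99 Å for O3-H3 (0.03).

From the point at 95% of that stretch the energy has 4.3 kcal/mol yet to fall to the minimum at the product end of the path. The calculation gives a 13.5 kcal/mol reaction energy at B3LYP-D3(BJ)/def2-SVP in the gas phase, in electronic energy, between the minima at the two ends of the path.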